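Start with what is on the page. Two molecules go in: the methoxy ring `CO[c:8]1[cH:5][cH:7]o[cH:1]1` and the aldehyde `Fc1cc(F)cc(C[CH:9]=[O:6])c1`. In the five-membered ring, C8 carries the methoxy group. C1 is bonded to C8 and to the ring oxygen. C7 is bonded to C5 and to the ring oxygen, with C5 standing between it and C8. On the aldehyde, C9 is double-bonded to O6, and C9 also carries a methylene group that links it to a benzene ring with two fluorines.

The reacting ring carbons are C1 and C7, and the reacting aldehyde atoms are C9 and O6. That leaves a choice of which end meets which. On the meta paths, C1-C9 and C7-O6 form. On the para paths, C7-C9 and C1-O6 form. Each pairing has an endo and an exo path, which gives four paths from the same two molecules. In order, endo meta leads to `CO[C:8]1=[CH:5][C@H:7]2[O:6][C@@H:9](Cc3cc(F)cc(F)c3)[C@@H:1]1O2`, exo para to `CO[C:8]1=[CH:5][C@@H:7]2O[C@H:1]1[O:6][C@H:9]2Cc1cc(F)cc(F)c1`, endo para to `CO[C:8]1=[CH:5][C@@H:7]2O[C@H:1]1[O:6][C@@H:9]2Cc1cc(F)cc(F)c1` and exo meta to `CO[C:8]1=[CH:5][C@@H:7]2O[C@H:1]1[C@@H:9](Cc1cc(F)cc(F)c1)[O:6]2`. All four products have C8-C5 drawn as a double bond and C9-O6 as a single bond. On all four paths the reacting atoms form a ring of six atoms at the transition state.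

The forecaster reasoned that the methoxy group on C8 would make C1 the most nucleophilic ring carbon. It reasoned that C9 would be the electrophilic end of the carbonyl. The forecaster expected that C1 would join C9 and that O6 would then close onto C7. It argued that a para pairing would ask weakly nucleophilic O6 to engage C1 and would mismatch the orbital coefficients. The forecaster judged that both meta paths would lie below both para paths. The forecaster thought that the benzyl group on C9 would offer no orbital help in an endo arrangement. It expected that endo placement would tuck that group under the ring. The forecaster judged that exo would lie below endo within each pairing. It expected that the barriers would run exo meta, endo meta, exo para, endo para, going upward.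

The level is ωB97M-V/def2-TZVP//B3LYP-D3(BJ)/def2-SVP in the gas phase, the energies are given in electronic energy and a barrier is counted from the separated molecules, unless something else is named. As to the four barriers, the blind forecast that the barriers would rise in the order the exo meta path, the endo meta path, the exo para path and the endo para path does not hold: in rising order of the barrier in electronic energy above the separated molecules at ωB97M-V/def2-TZVP//B3LYP-D3(BJ)/def2-SVP in the gas phase: the endo meta path, 15.9 kcal/mol; the exo meta path, 17.4 kcal/mol; the endo para path, 21.8 kcal/mol; the exo para path, 23.2 kcal/mol. Those four values span a range of 7.3 kcal/mol between the lowest and the highest value of the barrier in electronic energy above the separated molecules at ωB97M-V/def2-TZVP//B3LYP-D3(BJ)/def2-SVP in the gas phase in the series.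

Now the meta pair on its own. The endo meta path is favoured over the exo meta path, of the paths computed. Put in numbers, the barrier in electronic energy above the separated molecules at ωB97M-V/def2-TZVP//B3LYP-D3(BJ)/def2-SVP in the gas phase of the exo meta path lies 1.5 kcal/mol above that of the endo meta path. Between the two endo paths, the barrier in electronic energy above the separated molecules at ωB97M-V/def2-TZVP//B3LYP-D3(BJ)/def2-SVP in the gas phase of the endo meta path lies 5.9 kcal/mol below that of the endo para path. On the product side, in rising order of the reaction energy in electronic energy between the separate, relaxed molecules of the two sides at ωB97M-V/def2-TZVP//B3LYP-D3(BJ)/def2-SVP in the gas phase: the exo meta path, -6.7 kcal/mol, and the endo meta path, -6.4 kcal/mol, and the endo para path, -6.3 kcal/mol, and the exo para path, -6.3 kcal/mol, about the same.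

The transition states themselves come next, taken in the same order as the products. By bond order is meant the Wiberg bond order in the IAO basis, by charge the IAO charge, at B3LYP-D3(BJ)/def2-SVP. The transition state is central in all four paths.

At the transition state of the endo meta path, C7-O6 is less advanced than C1-C9. Here on average the two forming bonds stand at 51% of their change in bond order at the transition state of the endo meta path, and the structure has a synchronicity of 0.68 at the transition state of the endo meta path.

Moving to the other pairing, at the transition state of the exo para path, C7-C9 is further along than C1-O6. There on average the two forming bonds stand at 52% of their change in bond order at the transition state of the exo para path, and the structure has a synchronicity of 0.73 at the transition state of the exo para path.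

The next structure carries the same pair of new bonds: at the transition state of the endo para path, C7-C9 is further along than C1-O6. Again on average the two forming bonds stand at 53% of their change in bond order at the transition state of the endo para path, and the structure has a synchronicity of 0.73 at the transition state of the endo para path.

Back on the original pairing, C1-C9 is further along than C7-O6 at the transition state of the exo meta path. For this one, on average the two forming bonds stand at 52% of their change in bond order at the transition state of the exo meta path, and the structure has a synchronicity of 0.68 at the transition state of the exo meta path.

Next comes the aldehyde oxygen, which is bonded to a different ring carbon in each pairing. In rising order of the charge on O6 at the transition state: the endo meta path, -0.54 e, and the exo meta path, -0.54 e, about the same; the endo para path, -0.51 e, and the exo para path, -0.51 e, about the same.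

Does the charge on O6 at the transition state go along with the barrier here?

Among the four paths, in every pair that differs in both, the lower barrier in electronic energy above the separated molecules at ωB97M-V/def2-TZVP//B3LYP-D3(BJ)/def2-SVP in the gas phase goes with the more negative charge on O6 at the transition state; in two further pairs the barrier differs though that charge does not.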